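Question: for the hydrogen shift `Cc1ccc([C@@H:5]2[CH:7]=[CH:9][CH:6]=[CH:2]2)cc1>>Cc1ccc([C:5]2=[CH:7][CH:9]=[CH:6][CH2:2]2)cc1`, how high is the barrier at each of four levels of theory, and how does the number differ against the level of the geometry?

Answer. In the reactant `Cc1ccc([C@@H:5]2[CH:7]=[CH:9][CH:6]=[CH:2]2)cc1`, C5 is a saturated ring carbon. It carries H5 and the ring of the methylphenyl group, and it is flanked by C7 and C2, each the end of a double bond. The five-membered ring of this molecule reads C5, C7, C9, C6, C2, with C7-C9 and C6-C2 drawn double and C9-C6 drawn single. In the product `Cc1ccc([C:5]2=[CH:7][CH:9]=[CH:6][CH2:2]2)cc1`, the former H5 stands on C2, the neighbour of C5. One bond forms and one breaks: H5-C2 forms, H5-C5 breaks. The double bonds are redrawn in the same step. C5-C7 rises to a double bond, C9-C6 rises to a double bond, C7-C9 drops to a single bond, and C6-C2 drops to a single bond. C5 keeps the methylphenyl group and now joins it to the new diene, while C2 becomes the saturated carbon of the ring.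

The saddle point and the minima on both sides were optimised at B3LYP-D3(BJ)/def2-SVP in the gas phase; every other level is a single point on those geometries. What does the climb from the reactant to the saddle point cost, and by how much does the answer depend on the level that is named with it?

A convention comes before any energy: barriers are counted from the reactant at its lowest located minimum; unless something else is named they are given in electronic energy, in the gas phase, at B3LYP-D3(BJ)/def2-SVP. For the transfer of H5 from C5 to C2, the barrier in electronic energy above the reactant at its lowest located minimum in the gas phase, always with the saddle point and the minima on both sides as optimised at B3LYP-D3(BJ)/def2-SVP, comes to 23.0 kcal/mol at B3LYP-D3(BJ)/def2-SVP, 24.7 kcal/mol at B3LYP/6-31G(d), 23.2 kcal/mol at M06-2X/6-311+G(d,p) and 24.0 kcal/mol at ωB97M-V/def2-TZVP.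

What does the step give back once H5 has arrived on C2? At the level of the geometry the calculation finds a reaction energy in electronic energy between the separate, relaxed molecules of the two sides at B3LYP-D3(BJ)/def2-SVP in the gas phase that comes to -7.5 kcal/mol. The next level yields a reaction energy in electronic energy between the separate, relaxed molecules of the two sides at B3LYP/6-31G(d)//B3LYP-D3(BJ)/def2-SVP in the gas phase that comes to -8.1 kcal/mol. The third level has a reaction energy in electronic energy between the separate, relaxed molecules of the two sides at M06-2X/6-311+G(d,p)//B3LYP-D3(BJ)/def2-SVP in the gas phase that comes to -5.3 kcal/mol. The fourth level returns a reaction energy in electronic energy between the separate, relaxed molecules of the two sides at ωB97M-V/def2-TZVP//B3LYP-D3(BJ)/def2-SVP in the gas phase that comes to -5.1 kcal/mol.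

Now the shifts of the barrier against the level of the geometry, in the same order of levels. For the second level, going from B3LYP-D3(BJ)/def2-SVP to B3LYP/6-31G(d)//B3LYP-D3(BJ)/def2-SVP, in electronic energy in the gas phase, raises the barrier, counted from the reactant at its lowest located minimum, by 1.7 kcal/mol. For the third level, going from B3LYP-D3(BJ)/def2-SVP to M06-2X/6-311+G(d,p)//B3LYP-D3(BJ)/def2-SVP, in electronic energy in the gas phase, moves the barrier, counted from the reactant at its lowest located minimum, by 0.2 kcal/mol, which counts as about the same.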